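`COC(OC)[C:6](=[O:2])[CH:9]=[C:8]=[O:4].CO[C:1]#[CH:10]>>COC(OC)[c:6]1[o:2][c:1](OC)[cH:10][c:8](=[O:4])[cH:9]1`

`COC(OC)[C:6](=[O:2])[CH:9]=[C:8]=[O:4].C[C:1]#[CH:10]>>COC(OC)[c:6]1[o:2][c:1](C)[cH:10][c:8](=[O:4])[cH:9]1`

Taken from left to right as drawn, the one reaction is a [4+2] cycloaddition of an alpha-oxoketene with an alkyne to a 4H-pyran-4-one and so is the other.

A methoxy group on C1 in the methoxy member, a methyl group on C1 in the methyl member: that is the single change between the two drawings. On the left-hand side of each reaction stands the alpha-oxoketene, in which C6 carries the ketone oxygen O2 and is joined through C9 to the ketene carbon C8 with its oxygen O4. Beside it stands a terminal alkyne, with C1 triple-bonded to C10 and the hydrogen on C10. On the right-hand side of each reaction stands one molecule. It holds a six-membered ring with one oxygen in it. Two new bonds close that ring: O2-C1 forms and C8-C10 forms. No link between two atoms is gone. Within the ring, O2-C6 drops to a single bond, C9-C8 drops to a single bond, C6-C9 rises to a double bond, and C1-C10 goes from triple to double. The changed group sits directly on C1, an atom whose bonds change: on the left-hand side C1 is the alkyne carbon that bears no hydrogen, and on the right-hand side it is the ring carbon between O2 and C10.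

A difference of 1.0 kcal/mol or less is too close to call; above that, the lower reaction energy is the more negative or less positive one; for both members the reaction energy is taken between the separate, relaxed molecules of the two sides, right-hand side less left-hand side; structures are not part of the comparison: reactants and products are the gas-phase ones in both media; the reaction energies compared are electronic ones, from the single level B3LYP-D3(BJ)/def2-SVP.

For the reaction energy in the gas phase the calculation returns -72.1 kcal/mol for the methoxy member and -61.0 kcal/mol for the methyl member: the methoxy member is lower in reaction energy by 11.1 kcal/mol.

In a conductor-like polarizable continuum model of toluene the reaction energy of the methoxy member is -72.3 kcal/mol and that of the methyl member -61.1 kcal/mol: the methoxy member is lower in reaction energy by 11.2 kcal/mol.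

The difference, the methyl member's reaction energy less the methoxy member's, is itself a reaction energy: that of a formal exchange, the methyl member's reaction run forwards and the methoxy member's run backwards.

The shifts from the gas phase to the conductor-like model of toluene are -0.2 kcal/mol (the methoxy member) and -0.1 kcal/mol (the methyl member); with its sign, the difference is +11.1 kcal/mol before and +11.2 kcal/mol after the change, 0.1 kcal/mol apart.

From 229 reactions of this class 333 pairs were formed and counted: the median sizes are 0.6 kcal/mol for the shift of a reaction energy and 0.2 kcal/mol for the change of a difference; in eight pairs out of ten the change stays at 0.5 kcal/mol or less; a lower member is named in the gas phase in 217 pairs; in the conductor-like model of toluene that member stays lower in 207, gives way in none, and the call is too close in 10; this pair is part of that count.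

Looking ahead to the next pair of this class, take the difference in the conductor-like model of toluene to be its value in the gas phase: within 0.5 kcal/mol of that value eight times out of ten; the lower member stays the lower in 207 of 217 pairs that can be ranked; the 0.2 kcal/mol of a difference compares with 0.6 kcal/mol for a reaction energy on its own: at least double; agreement between the two settings is counted; the accuracy of the continuum model is a separate matter.

This pair's own difference changes by 0.1 kcal/mol between the two settings, within the rule's 0.5 kcal/mol; the methoxy member stays the lower member, in the gas phase and in the conductor-like model of toluene.

How often such an estimate holds was counted on some computed cases of the class; for further cases it may hold less often.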